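In `O=c1o[cH:5][cH:3][cH:9][c:6]1C(F)(F)F.c1coc([C:2]#[CH:4])n1>>O=C1O[C@@H:5]2[CH:3]=[CH:9][C@@:6]1(C(F)(F)F)[C:2](c1ncco1)=[CH:4]2`, which bonds have to be made and broken, and how do I read the barrier?

As drawn, from left to right, this step is a Diels-Alder reaction of a 2-pyrone with an alkyne.

Two bonds have to be made, C6-C2 and C5-C4, and no bond is broken outright; the other four changes are changes of bond order. Let us take the two partners in turn. The pyrone is a six-membered ring that holds a carbonyl carbon, a ring oxygen and the four carbons C5, C3, C9 and C6. C5 is joined to the ring oxygen and carries a hydrogen. C6 is joined to the carbonyl carbon and carries the trifluoromethyl group. C3 and C9 carry one hydrogen each. Written with alternating bonds, the ring has double bonds at C3-C5 and C6-C9 and a single bond at C9-C3, so C5 and C6 are the two ends of the diene. The alkyne is a terminal one: C4 carries a hydrogen, and C2 carries an oxazole ring through the carbon that stands between that ring's oxygen and nitrogen. C6 bonds to C2, and C5 bonds to C4. C3-C5 and C6-C9 each drop to a single bond, C9-C3 rises to a double bond, and the C2-C4 triple bond becomes a double bond. The product holds a new six-membered carbon ring, bridged across C5 and C6 by the carbonyl carbon and ring oxygen of the pyrone. C6 now bears four different groups, the trifluoromethyl group among them, and C5 bears its hydrogen, the ring oxygen, C3 and C4; the oxazole ring remains on C2 and the hydrogen on C4.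

In this class two molecules meet at the saddle point; level, geometries and harmonic frequencies: B3LYP-D3(BJ)/def2-SVP, gas phase; both barriers count from the separated molecules. Zero-point energy is what a molecule's vibrations keep at absolute zero; a barrier takes in its change from starting point to saddle point. In electronic energy 16.3 kcal/mol, with zero-point energy 16.7 kcal/mol: this reaction's correction comes to +0.4 kcal/mol. Over 157 counted reactions of the class: a median of +0.7 kcal/mol, +0.5 kcal/mol to +1.0 kcal/mol for four in five. Among these reactions a correction of +0.7 kcal/mol brought the electronic barrier to the one with zero-point energy, within a margin of 0.3 kcal/mol, in at least four cases in five. This reaction's own sum, 17.0 kcal/mol, misses the computed 16.7 kcal/mol by 0.3 kcal/mol: inside the margin. With the geometries unchanged, a better level, ωB97M-V/def2-TZVP, gives this step an electronic barrier of 24.4 kcal/mol.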